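`C[O:7][C:6](C)(C)[CH:1](N)[CH2:4]N>>C[O:7][CH:1](N)[C:6](C)(C)[CH2:4]N` is the first reaction, and `CO[CH:11]1C[N:5](C)C1>>CO[C-:11]1C[NH+:5](C)C1` is the second.

In the first reaction, C6 is a carbon with four heavy neighbours and no hydrogen: it carries the methoxy oxygen O7, two methyl groups and C1. C1 is the next carbon along the chain and carries one hydrogen, an amino group and C4. C4 is the end of the chain, a methylene carbon with an amino group of its own. O7 is an ether oxygen, bonded to a methyl group on one side and to C6 on the other. What I see there is an open-chain diamine, with its two amino groups on neighbouring carbons and a methyl ether on the carbon next door.

In the second reaction, C11 is a ring carbon that carries a methoxy group and the hydrogen H11. N5 is the ring nitrogen, a tertiary amine with a methyl group on it and no hydrogen of its own. H11 is the one hydrogen named here, after the carbon it starts on. The ring has four atoms: C11, N5 and two methylene carbons. C11 and N5 have no direct bond; a methylene carbon links them on each side.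

Now for what has to change, starting with the diamine. Across its arrow, C1-C4 breaks and C6-O7 breaks. C6-C4 forms and C1-O7 forms. That makes two bonds lost and two new ones, and the carbons C1 and C6 remain neighbours from start to end. The methoxy group ends on C1 and the aminomethyl arm ends on C6: the two groups have traded carbons. In the calculation, the reacting atoms form a ring of four atoms at the transition state. C1 now bears oxygen, nitrogen, one hydrogen and C6, a kind of carbon absent from the starting drawing. C6 now carries two methyl groups, C1 and C4, and no oxygen. C4 keeps its amino group and both its hydrogens. Every hydrogen stays on the atom that held it, and both sides are neutral as drawn.

The ring compound changes in a plainer way. C11-H11 breaks and N5-H11 forms. H11 has gone across the ring, from the ring carbon to the ring nitrogen. The ring stays whole at four atoms, the methoxy group stays on C11 and the methyl group stays on N5. What is new at the end is a pair of formal charges, minus on C11 and plus on N5. C11 is left with three bonds, all to heavy atoms, and N5 now has four.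

Laid next to each other, the drawings share some features. Each has a methoxy group and nitrogen, and in each the product is an isomer of the starting material. They part in plenty of ways too. Four bonds change in the first reaction and two in the second. The first reaction is an open chain on both sides of its arrow, and the second keeps its ring. The first product is neutral throughout, and the second product carries a plus and a minus. Taken as a pair, one or more of the bonds that form or break in the second reaction end at a hydrogen atom, in the first reaction none does; both start from one molecule and end as one; the two are paired because their electronic barriers lie within 5.0 kcal/mol, their heavy atoms within three, they share no molecule and are not of one class.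

The hydrogens of the diamine sit on its three methyl groups, on C1, on C4 and on the two amino nitrogens. Those of the ring compound sit on its two methyl groups, on the two methylene carbons and, as H11, on C11.

Each barrier is counted from the minimum at the reactant end of the path; all stand at ωB97M-V/def2-TZVP on geometries from B3LYP-D3(BJ)/def2-SVP in the gas phase. Temperature 298.15 K; zero-point and thermal terms from a frequency calculation at B3LYP-D3(BJ)/def2-SVP.

The first reaction's barrier in kcal/mol: electronic energy 82.7; with zero-point energy 77.6; enthalpy 78.4; free energy (harmonic, 1 atm) 76.9; free energy (low modes after Grimme, 1 M) 76.7.

The barrier of the second reaction, kind by kind, in kcal/mol: 78.3 (electronic energy), 74.9 (with zero-point energy), 75.0 (enthalpy), 74.7 (free energy, harmonic, 1 atm), 74.8 (free energy, low modes after Grimme, 1 M).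

Moving the standard state from 1 atm to 1 M leaves both free-energy barriers as they are: in each reaction one species goes in and one saddle point comes out. Apart from the standard state, the last step moves the first reaction's barrier by about -0.2 and the second's by about +0.2 kcal/mol: the low modes' treatment after Grimme.

The first reaction's barrier is the higher in both: by 4.4 kcal/mol in electronic energy and by 1.9 kcal/mol in free energy (low modes after Grimme, 1 M), a gap narrower by 2.5 kcal/mol. Zero-point energy gives -1.7, the step to enthalpy +0.7, the step to free energy -1.2 and the last step -0.3 kcal/mol to the first reaction's barrier less the second's; a plus raises the first reaction's barrier against the second's. Of the four steps zero-point energy moves the gap most; that step leads in 74 of every 100 pairs of this kind (a hydrogen at the changing bonds in one reaction alone; both from one molecule to one) chosen as this one is, computed alike, in which one step leads at all; the parts of zero-point energy and of the step to enthalpy have opposite signs. Zero-point energy shifts the first reaction's barrier by -5.1 and the second reaction's by -3.4 kcal/mol; the lower of the two steps is the first reaction's.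

In the ring compound as drawn, C11-H11 breaks at the ring carbon that also bears the methoxy group. Counted off the drawings, the first reaction has sixteen bonds to hydrogen at its start and the second eleven. Above 2,500 cm-1 the first reaction has sixteen modes in the reactant and sixteen at the saddle point, the second eleven and ten; in both the first count equals the number of bonds to hydrogen atoms; C11-H11, the one bond to hydrogen that breaks in the second reaction, stands beside one such mode that is missing at its saddle point; the first reaction has no bond to hydrogen that breaks and keeps every such mode. The modes above 2,500 cm-1 move the first reaction's barrier by -1.1 and the second's by -3.9 kcal/mol: the second reaction's part is the lower; all other modes together move the first's by -4.0 and the second's by +0.5 kcal/mol. The first reaction loses no mode above 2,500 cm-1; there all other modes together take 4.0 kcal/mol. In 79 of 100 pairs of this kind the zero-point step is the lower where a hydrogen is among the atoms whose bonds form or break; in this pair it is the other way round; here every pair of the kind is counted, whichever step leads, and only the two zero-point steps are compared.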